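Which groups sit on or next to the reacting atoms in `c1ccc([CH:1]=[N+:4]=[N-:5])cc1.C1CC[C:2](=[S:9])CC1>>c1ccc([C@@H:1]2[N:4]=[N:5][C:2]3(CCCCC3)[S:9]2)cc1`? As drawn, from left to right, this step is a 1,3-dipolar cycloaddition of a diazo compound to a thiocarbonyl group.

What surrounds the reacting carbon of the diazo compound, `[N-:5]=[N+:4]=[CH:1]c1ccccc1`? C1 carries a phenyl ring and one hydrogen, and its double bond leads to N4. N4 has a formal positive charge and is bonded to C1 and N5 alone. N5 stands at the end of the chain, has a formal negative charge and bears no further group.

What surrounds the thiocarbonyl group of `[S:9]=[C:2]1CCCCC1`? C2 is double-bonded to S9 and belongs to a six-membered ring made of carbon atoms alone. It carries no hydrogen, and a methylene group of that ring stands on each side of it. S9 is bonded to C2 and to nothing else.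

Which bonds change between the two molecules? Two bonds form: C1-S9 joins the substituted carbon of the diazo compound to sulfur, and N5-C2 joins the end nitrogen to the thiocarbonyl carbon. C1-N4 drops to a single bond, and S9-C2 drops to a single bond.

What does the product `c1ccc([C@@H:1]2[N:4]=[N:5][C:2]3(CCCCC3)[S:9]2)cc1` hold at these atoms? C1, N4, N5, C2 and S9 make up a new ring of five atoms. C2 is shared between this ring and the six-membered carbon ring. C1 now bears the hydrogen, the phenyl ring, N4 and S9, and the drawing of the product has no formal charges.

All barriers rest on electronic energies from B3LYP-D3(BJ)/def2-SVP; every structure stays as optimised in the gas phase; a solvent model changes the energy alone; as its zero a barrier has the separated molecules.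

From the gas phase to a conductor-like polarizable continuum model of toluene this step's barrier goes from 2.1 kcal/mol to 2.5 kcal/mol: a change of +0.4 kcal/mol.

Among the steps counted for the class, 46 in all, the barrier shifts by a median of +0.9 kcal/mol, in eight of ten steps by +0.4 kcal/mol to +1.4 kcal/mol; this step belongs to those counted and lies at the lower edge of that span.

When a further step of the class is taken up, to get the barrier in the conductor-like model of toluene, add 0.9 kcal/mol to the one in the gas phase; the margin that goes with the estimate is 0.5 kcal/mol (so far does the span reach from its median); the margin takes up the spread of the shift: how near a continuum model comes to a real solvent is another matter; the margin of this class is larger than half of its median shift (0.5 kcal/mol against 0.9 kcal/mol): in eight of ten counted steps the barrier shifts the same way, by +0.4 kcal/mol at one end and +1.4 kcal/mol at the other.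

This step's barrier by the rule is 2.1 kcal/mol plus 0.9 kcal/mol, which is 3.0 kcal/mol, while the conductor-like model of toluene gives 2.5 kcal/mol, and that leaves 0.5 kcal/mol, inside the margin; with nothing added the gap would be 0.4 kcal/mol: on this step the rule does worse than leaving the barrier as it is.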